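Question: how does the step `CCC[C:8]#[N+:1][S-:2].C[C:3](c1ncco1)=[O:5]>>CCC[C:8]1=[N:1][S:2][O:5][C@@:3]1(C)c1ncco1` run, from its bonds to its energy?

C8 carries a propyl chain and is drawn triple-bonded to N1, and N1 bears S2, with a formal plus on N1 and a formal minus on S2. C3 is a carbonyl carbon that carries a methyl group and an oxazole ring, and O5 is its oxygen. Partner A is `CCC[C:8]#[N+:1][S-:2]`, which bears N1, S2 and C8, and partner B is `C[C:3](=[O:5])c1ncco1`, which bears C3 and O5. Each partner brings a reacting pair of atoms: C8 and S2 stand at the two ends of the chain through N1, and C3 and O5 are the two ends of the carbonyl group. Reading the two sides against each other, two bonds form: C8-C3 and S2-O5. C3-O5 drops to a single bond, and C8-N1 is drawn double on the product side. The propyl chain stays on C8, and the methyl group and the oxazole ring stay on C3. The product holds a new five-membered ring. The step drawn here, read from left to right, is a 1,3-dipolar cycloaddition of a nitrile sulfide to a carbonyl group. This way round is one of two ways in which these two partners could add; calculation alone does not settle which way such partners take in an experiment.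

Three matters are open. Which partner gives electrons? How long are the new bonds at the saddle point, and how far has each come? How high is the barrier, and where does the step end?

Take the electrons to begin with. The gap from the HOMO of partner A to the LUMO of partner B at B3LYP-D3(BJ)/def2-SVP, 3.7 eV, is smaller than the gap from the HOMO of partner B to the LUMO of partner A at B3LYP-D3(BJ)/def2-SVP, 7.0 eV. The charges are IAO charges and the bond orders are of Wiberg's kind, in the IAO basis, at B3LYP-D3(BJ)/def2-SVP. Partner A has given up 0.27 e of charge at the transition state, and partner B has taken up 0.27 e of charge at the transition state. At one end of the forming S2-O5 bond, the calculation sets a charge of -0.14 e on S2 at the reactant end of the path beside a charge of 0.28 e on S2 at the transition state. For O5 the pair is a charge of -0.38 e on O5 at the reactant end of the path and a charge of -0.46 e on O5 at the transition state.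

Now the geometry. The optimised saddle point has C8-C3 at 1.97 Å and S2-O5 at 2.34 Å. The product end of the path has a C8-C3 distance of 1.55 Å at the product end of the path and an S2-O5 distance of 1.73 Å. Which new bond has come further? Turning to the bond orders, the bond order of S2-O5 at the transition state, 0.33, is smaller than that of C8-C3, 0.45. The multiple bonds of the two partners show a C8-N1 bond order of 2.01 at the transition state and a C3-O5 bond order of 1.43. C8-C3 stands at 48% of its change in bond order, and S2-O5 stands at 39% of its change in bond order. The transition state is central, and the path has a single stage.

That leaves the energy. Energies are given in electronic energy at ωB97M-V/def2-TZVP//B3LYP-D3(BJ)/def2-SVP in the gas phase and a barrier is counted from the separated molecules, unless something else is named. The step has a 16.6 kcal/mol barrier at ωB97M-V/def2-TZVP//B3LYP-D3(BJ)/def2-SVP in the gas phase, in electronic energy, above the separated molecules. How does a continuum medium alter the climb? At B3LYP-D3(BJ)/def2-SVP, in electronic energy, the SMD (solvation model based on density) continuum model of acetonitrile in place of the gas phase raises the barrier, counted from the separated molecules, by 6.1 kcal/mol. Where does the step end? It closes with a reaction energy of -22.3 kcal/mol at ωB97M-V/def2-TZVP//B3LYP-D3(BJ)/def2-SVP in the gas phase, in electronic energy, between the separate, relaxed molecules of the two sides.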